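`O=c1o[cH:6][cH:9][cH:8][c:4]1C(F)(F)F.FC(F)(F)[C:1]#[CH:3]>>O=C1O[C@@H:6]2[CH:9]=[CH:8][C@@:4]1(C(F)(F)F)[C:1](C(F)(F)F)=[CH:3]2`

`O=c1o[cH:6][cH:9][cH:8][c:4]1C(F)(F)F.O=[N+]([O-])c1ccc([C:1]#[CH:3])cc1>>O=C1O[C@H:6]2[CH:9]=[CH:8][C@:4]1(C(F)(F)F)[C:1](c1ccc([N+](=O)[O-])cc1)=[CH:3]2`

The two reactions drawn here belong to one class: read from left to right, each is a Diels-Alder reaction of a 2-pyrone with an alkyne.

The two reactions differ at one position: C1 of the alkyne bears a trifluoromethyl group in the trifluoromethyl member and a 4-nitrophenyl group in the 4-nitrophenyl member. In each alkyne, the other end of the triple bond, C3, carries a hydrogen. The other reactant, common to both, is a pyrone: a lactone ring of the carbonyl carbon, the ring oxygen, C6, C9, C8 and C4. C6 is bonded to the ring oxygen and C4 to the carbonyl carbon; C4 also bears a trifluoromethyl group of its own, identical in both members. The diene of the ring runs from C4 through C8 and C9 to C6.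

In both members two bonds form, C4-C1 and C6-C3, and no bond breaks as drawn. C1-C3 becomes a double bond. C8-C9 rises to a double bond, while C4-C8 and C9-C6 each drop to a single bond. The changed group stands directly on a reacting atom: C1 is one end of the new bond C4-C1. Within the 4-nitrophenyl group, the nitro group lies further off, on the benzene ring position opposite the carbon attached to C1.

Each product is a bridged bicyclic lactone with C4 and C6 as bridgeheads, joined by three two-atom bridges: C8-C9, C1-C3, and the carbonyl carbon with the ring oxygen. In the product, C1 bears the varied group and C3 a hydrogen.

Either member's barrier starts from the separated molecules; no lower barrier is named where the two lie within 1.0 kcal/mol; no structure is optimised anew for the other kind of energy: geometries and harmonic frequencies are those of B3LYP-D3(BJ)/def2-SVP; all barriers here come from one level, B3LYP-D3(BJ)/def2-SVP, in the gas phase; a free energy here means 298.15 K and an ideal gas at 1 atm for every molecule; from two separated molecules a barrier in free energy also counts the free motion that is lost when the two move as one at the saddle point, which the electronic energy leaves out.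

In electronic energy one finds a barrier of 19.2 kcal/mol for the trifluoromethyl member and of 15.3 kcal/mol for the 4-nitrophenyl member; between the two lies a gap of 3.9 kcal/mol, the 4-nitrophenyl member being the lower.

For the trifluoromethyl member the barrier in free energy is 33.0 kcal/mol, for the 4-nitrophenyl member it is 28.3 kcal/mol; between the two lies a gap of 4.7 kcal/mol, the 4-nitrophenyl member being the lower.

The trifluoromethyl member's barrier moves by +13.8 kcal/mol from electronic energy to free energy, the 4-nitrophenyl member's by +13.0 kcal/mol; the gap, the 4-nitrophenyl member's barrier less the trifluoromethyl member's, goes from -3.9 kcal/mol to -4.7 kcal/mol: a move of 0.8 kcal/mol.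

With 533 pairs of 315 reactions of this class counted, by size, the median move is 13.3 kcal/mol for a barrier and 0.6 kcal/mol for a gap, and eight gaps of ten move by 1.9 kcal/mol or less; among the 344 pairs with a called gap in electronic energy the order is the same in free energy for 265, the other way round for 4 and too close to call for 75; this pair is one of those counted.

For a further pair of this class, the gap in electronic energy carries over to free energy as it is, within 1.9 kcal/mol in eight cases of ten; a barrier by itself moves by 13.3 kcal/mol in the median, at least twice as far as a gap (0.6 kcal/mol); what is counted is what the change of the kind of energy does to a pair's gap, not the error of the harmonic treatment.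

Here the gap moves by 0.8 kcal/mol, which is within the allowance of 1.9 kcal/mol; the pair's order holds: the 4-nitrophenyl member has the lower barrier in electronic energy and in free energy.

How often such an estimate holds was counted on some computed cases of the class; for further cases it may hold less often.

Outside that comparison, on the same geometries, the more reliable ωB97M-V/def2-TZVP gives electronic barriers of 24.4 kcal/mol for the trifluoromethyl member and 23.6 kcal/mol for the 4-nitrophenyl member. By those values the two barriers are too close to rank.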